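How high is the barrier when a ruthenium hydride meets a ketone? We put the step on the board and begin with the drawing: `CCCc1c([C:2](CCC)=[O:1])nnc2nccn12.[RuH2:5]<-1<-2(<-[P](C(C)C)(CC[NH:4]1CC[P]2(C(C)C)C(C)C)C(C)C)<-[C-]#[O+]>>CCCc1c([C@H:2](CCC)[O-:1])nnc2nccn12.[RuH+:5]<-1<-2(<-[C-]#[O+])<-[P](C(C)C)(C(C)C)CC[NH:4]1CC[P]2(C(C)C)C(C)C`

What happens here is the shift of a hydride from a pincer complex of ruthenium to a carbonyl group, as far as the ion pair. We walk it by stations: before the step, at the saddle point, after the step. The origin of both geometries and energies is OrbMol v2, a neural network potential. First we read the ketone. Its carbon C2 carries O1, a propyl group and an aromatic six-membered ring fused to a five-membered ring. That six-membered ring holds a second propyl group on the carbon next to the one bearing C2, and both rings contain nitrogen atoms. Now we read the metal. At the start Ru5 holds carbon monoxide and an amine pincer with two diisopropylphosphino arms. The amine nitrogen at the centre of the pincer is N4, and it holds H4. Ru5 holds H5 and a further hydride, and that further hydride stays on Ru5 through the step. Which atoms move? By the drawing, C2-H5 forms while Ru5-H5 breaks. The drawing ends with a negative charge on O1, a positive charge on Ru5, and C2 as a stereocentre.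

The drawing leaves us with questions. Do the partners meet before H5 travels? Does H5 part from Ru5 fully? Does H4 stay on N4, and how far apart do the ions end up? The two drawn molecules lie together as one complex at the start. We move along the step. C2-H5 stands at 1.64 Å at the saddle point, and Ru5-H5 is 1.79 Å at the transition state. At the transition state the angle Ru5-H5-C2 comes to 150°. O1-C2 is 1.26 Å at the transition state. At the saddle point O1···H4 reads 1.76 Å, and at the transition state N4-H4 measures 1.03 Å. The angle N4-H4-O1 is 166° in the transition state. Ru5-N4 is 2.17 Å at the transition state. We walk on to the far station. The drawing omits it, but at the end H5 is still held by Ru5 as well. At the end H4 is still on N4 and holds O1, and the two ions lie together as a pair. No bond lengths are given for the start and the end, as too few were checked.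

We turn to the energies. OrbMol v2 was fitted to ωB97M-V/def2-TZVPD, and a small network taught at this level on similar steps corrected the electronic energies. We take up the chalk. Counting starts at the starting minimum, with gas-phase electronic energy. On the board we write a 6.4 kcal/mol barrier. One conformer and arrangement of the partners was followed, and a lower one may exist. The step ends 1.0 kcal/mol above its start, and beside it we write 5.4 kcal/mol for the reverse step. Electronic energies contain no zero-point energy, while a hydrogen moves in this step.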